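Before any energy, look at what is drawn. The first reaction runs `C=C[N:5]=[N+:6]=[N-:9].COC(=O)CC[C:2]#[CH:3]>>C=C[n:5]1[n:6][n:9][cH:3][c:2]1CCC(=O)OC`. The azide `C=C[N:5]=[N+:6]=[N-:9]` carries a vinyl group on N5, and N9 is its terminal nitrogen. The alkyne `[CH:3]#[C:2]CCC(=O)OC` has a hydrogen on C3 and a chain on C2. Which bonds form? N5-C2 forms and N9-C3 forms, and you can read both straight off the labels. The product `C=Cn1nncc1CCC(=O)OC` has a five-membered ring.

Now the second reaction. Keep the azide, swap the alkyne for `[CH:3]#[C:2]CC(=O)OCC`, and you arrive at `C=C[n:5]1[n:6][n:9][cH:3][c:2]1CC(=O)OCC`. The bonds that form carry the same labels. Where does the change sit? Look along the chain from C2, an atom that receives a new bond. Both members put a methylene carbon on C2. The change begins one atom along from there. In the (methoxycarbonyl)methyl member a second methylene carbon stands in that place, carrying the methyl ester. In the ethoxycarbonyl member the ethyl ester stands in that place itself.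

What would you expect from the structures alone? The forecaster reasoned that the azide's filled orbital would interact with the alkyne's empty orbital. It reasoned that anything lowering that empty orbital should lower the barrier. The forecaster argued that an ester one carbon from the triple bond would withdraw electrons more strongly than one two carbons away. The forecaster thought that the nearer carbonyl could offer a small electrostatic contact in the transition state. The forecaster reasoned that a saturated carbon would insulate the ester from the triple bond in both members. The forecaster expected the ethoxycarbonyl member to have the lower barrier. It guessed a figure for the gap as well.

For the energies, unless something else is named, barriers are counted from the separated molecules and given in electronic energy, in the gas phase, at ωB97M-V/def2-TZVP//B3LYP-D3(BJ)/def2-SVP. The direction comes up at once: the blind forecast that the ethoxycarbonyl member would have the lower barrier holds: the barrier in electronic energy above the separated molecules at ωB97M-V/def2-TZVP//B3LYP-D3(BJ)/def2-SVP in the gas phase for the (methoxycarbonyl)methyl member, 19.7 kcal/mol, is higher than that for the ethoxycarbonyl member, 17.8 kcal/mol. What has the change done to the barrier? The barrier in electronic energy above the separated molecules at ωB97M-V/def2-TZVP//B3LYP-D3(BJ)/def2-SVP in the gas phase of the ethoxycarbonyl member lies 1.9 kcal/mol below that of the (methoxycarbonyl)methyl member. As for the size, the blind forecast of 1.2 kcal/mol for the gap by which the ethoxycarbonyl member would lie below the other, both barriers taken in electronic energy above the separated molecules at ωB97M-V/def2-TZVP//B3LYP-D3(BJ)/def2-SVP in the gas phase, came out 0.7 kcal/mol too small, which counts as a hit.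

Now look at each transition state. The chain stands on C2. The bond to ask about now is N5-C2, and then N9-C3. By bond order is meant the Wiberg bond order in the IAO basis, at B3LYP-D3(BJ)/def2-SVP. The two members are about the same in the mean share of their change in bond order that the two forming bonds have made, the share of its change in bond order that N5-C2 has made, the share of its change in bond order that N9-C3 has made and the synchronicity, all at the transition state. Where does the saddle point sit on the path? The transition state is early in both members.

Where does the step end? The reaction energy in electronic energy between the separate, relaxed molecules of the two sides at ωB97M-V/def2-TZVP//B3LYP-D3(BJ)/def2-SVP in the gas phase for the ethoxycarbonyl member, -73.6 kcal/mol, is lower than that for the (methoxycarbonyl)methyl member, -72.0 kcal/mol.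

And the barriers from the method that built the geometries? The barrier in electronic energy above the separated molecules at B3LYP-D3(BJ)/def2-SVP in the gas phase for the ethoxycarbonyl member, 10.6 kcal/mol, is lower than that for the (methoxycarbonyl)methyl member, 12.6 kcal/mol.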